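`COC(=O)[C:4]#[N+:8][S-:5].COC(=O)[C:2]#[C:6]c1ccccc1`

Two bonds to make, C4-C6 and S5-C2, and none to break outright: `COC(=O)[C:4]#[N+:8][S-:5].COC(=O)[C:2]#[C:6]c1ccccc1>>COC(=O)[c:4]1[n:8][s:5][c:2](C(=O)OC)[c:6]1-c1ccccc1`. As drawn, from left to right, this step is a 1,3-dipolar cycloaddition of a nitrile sulfide to an alkyne.

Read the drawing carefully. On the left, N8 carries a positive formal charge and S5, bonded to it, a negative one, while C4 holds an ester group and a triple bond to N8. In the alkyne, C2 holds the second ester group and C6 the phenyl group, with a triple bond between them. The new bond C4-C6 joins the carbon end of the first molecule to the phenyl-bearing carbon, and the new bond S5-C2 joins its sulfur end to the ester-bearing carbon. C4-N8 and C6-C2 are triple bonds on the left and ring bonds on the right. In the product C4, N8, S5, C2 and C6 make a ring of five atoms, with the phenyl group on C6 between the two ester-bearing carbons.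

The saddle point of this step and the minima on both sides were optimised at B3LYP-D3(BJ)/def2-SVP. Every other level here is a single point on those geometries. Open for me: how high is the barrier at each level, how far does the number differ from one level to the next, and what happens to the reaction energy? The level is B3LYP-D3(BJ)/def2-SVP in the gas phase and the energies are given in electronic energy, unless something else is named; a barrier is counted from the separated molecules.

Shifts first, starting with the dispersion term. At B3LYP-D3(BJ)/def2-SVP, in electronic energy, the D3(BJ) dispersion term lowers the barrier, counted from the separated molecules, by 12.3 kcal/mol. Then a change of basis set alone. Going from B3LYP-D3(BJ)/def2-SVP to B3LYP-D3(BJ)/def2-TZVP//B3LYP-D3(BJ)/def2-SVP, in electronic energy in the gas phase, raises the barrier, counted from the separated molecules, by 3.1 kcal/mol. Next a different functional, taken in two basis sets. Going from B3LYP-D3(BJ)/def2-SVP to M06-2X/6-31G(d)//B3LYP-D3(BJ)/def2-SVP, in electronic energy in the gas phase, raises the barrier, counted from the separated molecules, by 3.2 kcal/mol. Its second basis set comes now. Going from B3LYP-D3(BJ)/def2-SVP to M06-2X/def2-TZVP//B3LYP-D3(BJ)/def2-SVP, in electronic energy in the gas phase, raises the barrier, counted from the separated molecules, by 5.0 kcal/mol. One more functional remains. Going from B3LYP-D3(BJ)/def2-SVP to ωB97X-D/def2-TZVP//B3LYP-D3(BJ)/def2-SVP, in electronic energy in the gas phase, raises the barrier, counted from the separated molecules, by 6.8 kcal/mol.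

Now the barriers themselves, in the same order. In the calculation, the barrier in electronic energy above the separated molecules in the gas phase, always with the saddle point and the minima on both sides as optimised at B3LYP-D3(BJ)/def2-SVP, comes to 3.9 kcal/mol at B3LYP-D3(BJ)/def2-SVP, 16.2 kcal/mol at B3LYP/def2-SVP, 7.0 kcal/mol at B3LYP-D3(BJ)/def2-TZVP, 7.0 kcal/mol at M06-2X/6-31G(d), 8.9 kcal/mol at M06-2X/def2-TZVP and 10.7 kcal/mol at ωB97X-D/def2-TZVP.

Last, the energy of the whole step, from the separated starting molecules to the product, again level by level. The calculation starts from a reaction energy in electronic energy between the separate, relaxed molecules of the two sides at B3LYP-D3(BJ)/def2-SVP in the gas phase that comes to -82.0 kcal/mol. Next stands a reaction energy in electronic energy between the separate, relaxed molecules of the two sides at B3LYP/def2-SVP//B3LYP-D3(BJ)/def2-SVP in the gas phase that comes to -70.5 kcal/mol. Then comes a reaction energy in electronic energy between the separate, relaxed molecules of the two sides at B3LYP-D3(BJ)/def2-TZVP//B3LYP-D3(BJ)/def2-SVP in the gas phase that comes to -78.3 kcal/mol. The following entry is a reaction energy in electronic energy between the separate, relaxed molecules of the two sides at M06-2X/6-31G(d)//B3LYP-D3(BJ)/def2-SVP in the gas phase that comes to -87.0 kcal/mol. After it I note a reaction energy in electronic energy between the separate, relaxed molecules of the two sides at M06-2X/def2-TZVP//B3LYP-D3(BJ)/def2-SVP in the gas phase that comes to -83.5 kcal/mol. The final entry is a reaction energy in electronic energy between the separate, relaxed molecules of the two sides at ωB97X-D/def2-TZVP//B3LYP-D3(BJ)/def2-SVP in the gas phase that comes to -85.8 kcal/mol.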